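`C=C[C:3]#[N+:6][O-:4].C[C:8](c1ncco1)=[O:7]>>C=C[C:3]1=[N:6][O:4][C@@:8](C)(c2ncco2)[O:7]1`

`Br[C:3]#[N+:6][O-:4].C[C:8](c1ncco1)=[O:7]>>C[C@@:8]1(c2ncco2)[O:4][N:6]=[C:3](Br)[O:7]1`

The two reactions shown share their class: either one, taken from left to right as drawn, is a 1,3-dipolar cycloaddition of a nitrile oxide to a carbonyl group.

The single change between the two structures is the group on C3: the vinyl member has a vinyl group there, the bromo member a bromine atom. On the left-hand side of each reaction stand two separate molecules. One is the nitrile oxide, in which C3 is triply bonded to N6, N6 is bonded to O4, and N6 and O4 bear opposite formal charges. The other, in both members, is a ketone: its carbonyl group joins O7 to C8 by a double bond, and C8 bears a methyl group and an oxazole ring. On the right-hand side of each reaction stands one molecule, with a five-membered ring running C3, N6, O4, C8, O7 and back to C3. That ring holds two bonds absent on the left: C3-O7 and O4-C8 are new. No bond between labelled atoms is gone. C3-N6 drops to a double bond, O7-C8 drops to a single bond, and the formal charges on N6 and O4 are absent on the right. The changed group stands directly on C3, an atom whose bonds change: on the left at the carbon end of the nitrile oxide, on the right on the ring carbon between N6 and O7.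

Reaction energies are ranked with their signs, the more negative being the lower, and not ranked at 1.0 kcal/mol or less apart; the four numbers rest on the structures optimised at B3LYP-D3(BJ)/def2-SVP, on which the harmonic frequencies are computed at the same level; the reaction energies compared come from the single level B3LYP-D3(BJ)/def2-SVP, for the gas phase; one definition serves both members: right-hand side less left-hand side, taken between the separate, relaxed molecules of the two sides; zero-point correction means adding, for each molecule, the energy that its harmonic vibrations keep at absolute zero.

For the reaction energy in electronic energy the calculation returns -29.9 kcal/mol for the vinyl member and -32.2 kcal/mol for the bromo member: a difference of 2.3 kcal/mol, and the bromo member lies lower.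

In the zero-point-corrected energy the reaction energy of the vinyl member is -26.5 kcal/mol and that of the bromo member -29.3 kcal/mol: a difference of 2.8 kcal/mol, and the bromo member lies lower.

Subtracting the vinyl member's reaction energy from the bromo member's gives the energy of a formal exchange: the bromo member's reaction forwards, the vinyl member's backwards.

Between electronic energy and the zero-point-corrected energy the shifts in reaction energy are +3.4 kcal/mol for the vinyl member, +2.9 kcal/mol for the bromo member; the difference reads -2.3 kcal/mol in electronic energy and -2.8 kcal/mol in the zero-point-corrected energy and so changes by 0.5 kcal/mol.

Within the class (42 counted pairs from 42 reactions), one reaction energy shifts by 4.4 kcal/mol and a pair's difference by 1.2 kcal/mol (median sizes); in eight pairs out of ten the difference changes by 1.5 kcal/mol at most; a lower member can be named in electronic energy in 40 pairs: in the zero-point-corrected energy the same member is lower in 40, the other in none, and the call is too close in none; this pair was itself counted.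

On a further pair from this class, no correction is applied: the difference in electronic energy is taken over in the zero-point-corrected energy, and eight times out of ten that misses by 1.5 kcal/mol or less; the ranking is kept in 40 of 40 ranked pairs; for a single reaction energy the median shift is 4.4 kcal/mol, two times the difference's 1.2 kcal/mol or more; the counts compare one setting with the other and give no verdict on the harmonic treatment.

This pair's own difference changes by 0.5 kcal/mol between the two settings, within the rule's 1.5 kcal/mol; and the bromo member keeps the lower reaction energy from electronic energy to the zero-point-corrected energy.

How often such an estimate holds was counted on some computed cases of the class; for further cases it may hold less often.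

With the geometries unchanged, a better level, ωB97M-V/def2-TZVP, gives electronic reaction energies of -38.4 kcal/mol for the vinyl member and -41.5 kcal/mol for the bromo member.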